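How far apart do two kinds of calculation put the barrier of a step like this one, and what do I allow for on the next step of its class?

Start from the drawing: `COC/[CH:3]=[CH:1]/[CH:9]=[CH:8]\[CH:2]=[C:5]=O>>COC[C@H:3]1[CH:1]=[CH:9][CH:8]=[CH:2][C:5]1=O`. C3, one end of the open chain, carries a hydrogen and a methoxymethyl group, attached through its methylene carbon. C5, the other end, is the central carbon of the ketene: it is double-bonded to oxygen and to C2, and it bears no hydrogen. C1, C9, C8 and C2, the atoms between these ends, each carry one hydrogen. The C8-C9 double bond is drawn with C1 and C2 on the same side.

The step drawn here, read from left to right, is a six-electron ring closure of a dienylketene to a cyclohexa-2,4-dienone.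

Now follow the bonds. C5-C3 forms and joins the two ends of the chain. C1-C3 drops to a single bond, C8-C9 drops to a single bond, and C5-C2 drops to a single bond. C9-C1 rises to a double bond, and C2-C8 rises to a double bond. The product holds a new six-membered carbon ring. In it, C3 bears its hydrogen and the methoxymethyl group on a saturated ring carbon, and C5 is a ring carbonyl carbon.

Electronic energies in the gas phase, barriers from the reactant at its lowest located minimum; both levels on geometries from B3LYP-D3(BJ)/def2-SVP. +1.6 kcal/mol: by so much this step's barrier moves from B3LYP-D3(BJ)/def2-SVP, 9.1 kcal/mol, to B3LYP-D3(BJ)/def2-TZVP, 10.7 kcal/mol. That move has a median of +1.3 kcal/mol in its class (115 steps computed alike) and runs from +0.9 kcal/mol to +1.8 kcal/mol in eight of ten: this step lies inside that span. The barrier at B3LYP-D3(BJ)/def2-TZVP of a next step computed alike is estimated by its barrier at B3LYP-D3(BJ)/def2-SVP with the class's median added, give or take 0.5 kcal/mol: eight of ten or more of the counted steps lay inside. Taken as it is, this step's barrier at B3LYP-D3(BJ)/def2-SVP misses the one at B3LYP-D3(BJ)/def2-TZVP by 1.6 kcal/mol; once the median is added the distance is 0.3 kcal/mol (the sum: 10.4 kcal/mol): within the allowance. This step is itself among the 115 steps counted.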